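What could the forecaster see, and what was hidden? Visible were the two drawn structures, the list of bonds that change and the method to be used; hidden was every number of the calculation. The open chain is `[H]/[N:6]=[NH+:5]\[C:8](C)=[N:9]/[CH-:1]O`. It carries a formal negative charge on C1, the carbon that bears the hydroxyl group, and a formal positive charge on N5. N6 is the terminal nitrogen at the other end. The product `C[C:8]1=[N:9][CH:1](O)[NH:6][NH:5]1` is a ring of five atoms, and C1-N6 forms to close it.

What has to be known before a barrier can be guessed? The forecaster reasoned that the new bond would cancel both formal charges at once. It reasoned that the product should therefore lie well below the chain in energy. The forecaster pictured the chain as already poised for closure, and it thought that the two ends merely needed to swing toward each other. From this it expected a saddle point that comes early, with the chain still close to its open form. The forecaster inferred that C1-N6 should still be long there. It expected a small barrier, one that would come from lost conjugation and from the torsion needed to bring the ends into range.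

Now the calculation, question by question. How does the path run? The path runs in one stage, and the saddle point carries a single imaginary frequency of 234i cm-1. Where are the two ends of the chain at that point? The calculation gives a C1-N6 distance of 2.48 Å at the transition state, against a C1-N6 distance of 1.49 Å at the product end of the path.

A distance alone does not say how much bonding there is, and for that a definition is needed: charges are IAO charges and bond orders are Wiberg bond orders in the IAO basis, at B3LYP-D3(BJ)/def2-SVP. With it the calculation gives a C1-N6 bond order of 0.31 at the transition state, and C1-N6 has made 22% of its change in bond order. What of the rest of the chain? The calculation finds a C1-N9 bond order of 1.46, a C8-N9 bond order of 1.39 and an N6-N5 bond order of 1.18. Do the computed charges on the two ends look like the drawn ones? The calculation puts C1 with a charge of 0.20 e at the reactant end of the path and N6 with a charge of -0.51 e. At the saddle point it puts C1 with a charge of 0.21 e at the transition state and N6 with a charge of -0.55 e.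

How high is the climb, and from where is it counted? The convention comes before the value: barriers are counted from the minimum at the reactant end of the path; unless something else is named they are given in electronic energy, in the gas phase, at M06-2X/def2-TZVP//B3LYP-D3(BJ)/def2-SVP. The calculation then gives a barrier of 6.8 kcal/mol in electronic energy above the minimum at the reactant end of the path at M06-2X/def2-TZVP//B3LYP-D3(BJ)/def2-SVP in the gas phase. For the whole step it gives a reaction energy of -34.2 kcal/mol in electronic energy between the minima at the two ends of the path at M06-2X/def2-TZVP//B3LYP-D3(BJ)/def2-SVP in the gas phase.

That leaves the three items to be checked one by one. On the position of the saddle point along the path: the blind forecast that the transition state would be early holds: the transition state is early. On the length of the closing bond: the blind forecast of 2.15 Å for C1-N6 at the transition state came out 0.33 Å too short. On the barrier: the blind forecast of 6.0 kcal/mol for the barrier in electronic energy above the minimum at the reactant end of the path at M06-2X/def2-TZVP//B3LYP-D3(BJ)/def2-SVP in the gas phase came out 0.8 kcal/mol too low, which counts as a hit.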